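Which atoms join in this step, and how high is its barrier?

Start from the groups at the reacting atoms in the drawing: `CC(=O)[C:2]#[N+:5][O-:3].CS[C:8]#[C:7]C>>CS[c:8]1[o:3][n:5][c:2](C(C)=O)[c:7]1C`.

As drawn, from left to right, this step is a 1,3-dipolar cycloaddition of a nitrile oxide to an alkyne.

In `CC(=O)[C:2]#[N+:5][O-:3]` the reacting chain runs C2, N5, O3, and C2 carries an acetyl group, whose carbonyl carbon is bonded directly to C2. N5 bears the formal positive charge and O3 the formal negative charge. C2-N5 is drawn as a triple bond, and O3 is terminal, bonded to N5 alone. In `CS[C:8]#[C:7]C` the reacting atoms are C7 and C8, and C7-C8 is drawn as a triple bond. C8 bears a sulfur atom with a methyl group on it, and C7 bears a methyl group directly. None of C2, C7 and C8 carries a hydrogen. Both molecules are neutral overall.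

Two bonds form. C2-C7 is a new bond that joins the acetyl-bearing carbon of the nitrile oxide to the methyl-bearing carbon of the alkyne. O3-C8 is a new bond that joins the terminal oxygen to the sulfur-bearing carbon. At the saddle point the reacting atoms form a ring of five atoms.

The product, `CS[c:8]1[o:3][n:5][c:2](C(C)=O)[c:7]1C`, has a closed ring of five atoms, O3, N5, C2, C7 and C8. C8 now bears O3 beside its sulfur group, and C7 lies between the acetyl-bearing C2 and C8. N5 and O3 carry no formal charge, and C2-N5 and C7-C8 are ring bonds, with neither drawn as a triple bond.

On geometries from B3LYP-D3(BJ)/def2-SVP throughout: electronic energies in the gas phase, with barriers from the separated molecules.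

At B3LYP-D3(BJ)/def2-SVP this step's barrier is 4.6 kcal/mol, at B3LYP-D3(BJ)/def2-TZVP 6.7 kcal/mol: a move by +2.1 kcal/mol.

Among the 111 steps of its class computed alike the median move is +2.8 kcal/mol; between +2.2 kcal/mol and +3.8 kcal/mol lie eight of ten: this step lies under the lower end of that span.

Add the class's median to a barrier at B3LYP-D3(BJ)/def2-SVP: in eight of ten or more of these steps the sum lay within 1.0 kcal/mol of the barrier at B3LYP-D3(BJ)/def2-TZVP; on a next step of the class allow for as much.

For this step the sum is 7.4 kcal/mol and the barrier at B3LYP-D3(BJ)/def2-TZVP 6.7 kcal/mol: 0.7 kcal/mol apart, within the allowance; the allowance is the longer of the span's two sides, so a step beyond the span's nearer end can still lie within the allowance; taken as it is, the barrier at B3LYP-D3(BJ)/def2-SVP misses that at B3LYP-D3(BJ)/def2-TZVP by 2.1 kcal/mol; this step is itself among the 111 steps counted.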